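The forecaster had the drawn structures, the list of bonds that change, and the method to be used; it had no energy, no length and no bond order from the calculation. The starting material is `C[C:5]([O:8][C@H:2](c1ccccc1)[CH:9]=[CH2:3])=[CH2:6]`, and it goes to `C[C:5](=[O:8])[CH2:6][CH2:3]/[CH:9]=[CH:2]\c1ccccc1`. Anyone can read the bookkeeping off the drawings. O8 links C2, which carries the phenyl group and the vinyl group C9-C3, to C5, which carries a methyl group and the methylene C6. In the step C6-C3 forms and O8-C2 breaks. C5-O8 rises to a double bond and C2-C9 rises to a double bond. C6-C5 drops to a single bond, and C9-C3 drops to a single bond. The six reacting atoms make a ring of six at the transition state, in a chair shape. The product is a ketone with a cis alkene next to the phenyl ring.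

From that, the forecaster reasoned toward a barrier by starting from the plain parent ether without substituents. It reasoned that the methyl group on C5 would help the growing carbonyl group and should take a little off the barrier. The forecaster thought the phenyl group on C2 would count for more. It reasoned that the oxygen would leave somewhat before the new carbon-carbon bond closes, so that C2 should carry some positive, benzylic character and O8 some negative character. A phenyl group next to that carbon was expected to steady the transition state. The forecaster judged that the cis alkene would need the phenyl group in the pseudoaxial place of the chair, and that this should give back part of the saving. The net barrier was expected to lie under that of the parent ether.

For the geometry, the forecaster pictured a stretched, dissociative ring. Both changing bonds were expected to be long, and the forming bond should be the longer of the two. As for where the saddle point sits between the two sides, the forecaster thought it would lie roughly midway.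

Now to the optimised saddle point, starting with the new carbon-carbon contact. The structure has C6-C3 at 2.45 Å at the transition state, against C6-C3 at 1.55 Å at the product end of the path. The blind forecast of 2.35 Å for C6-C3 at the transition state is 0.10 Å shorter than the calculated value and counts as a hit. The other bond to look at is the one to oxygen. The path starts with O8-C2 at 1.44 Å at the reactant end of the path, and the saddle point has O8-C2 at 1.94 Å at the transition state. On this distance, the forecast of 2.10 Å for O8-C2 is 0.16 Å longer than the calculated value. The structure is a true saddle point with a single imaginary frequency of 372i cm-1, and the path runs in one stage.

How far has each bond come at that point? A word on terms is needed: by bond order is meant the Wiberg bond order in the IAO basis, by charge the IAO charge, at B3LYP-D3(BJ)/def2-SVP. For the new bond, C6-C3 stands at 27% of its change in bond order at the transition state. For the bond to oxygen, O8-C2 stands at 55% of its change in bond order. Over the pair, the two forming and breaking bonds have made 41% of their change in bond order on average. Regarding the place of the saddle point along the way, the blind forecast that the transition state would be central holds: the transition state is central.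

What remains is the height of the climb and what the step gives back. The convention for the energies is this: barriers are counted from the reactant at its lowest located minimum; unless something else is named they are given in electronic energy with zero-point energy, in the gas phase, at ωB97M-V/def2-TZVP//B3LYP-D3(BJ)/def2-SVP. Across the whole step the calculation finds a reaction energy of -19.4 kcal/mol in electronic energy with zero-point energy between the separate, relaxed molecules of the two sides at ωB97M-V/def2-TZVP//B3LYP-D3(BJ)/def2-SVP in the gas phase. The chair saddle point stands for a barrier in electronic energy with zero-point energy above the reactant at its lowest located minimum at ωB97M-V/def2-TZVP//B3LYP-D3(BJ)/def2-SVP in the gas phase that comes to 31.2 kcal/mol. Against that value, the blind forecast of 25.0 kcal/mol for the barrier in electronic energy with zero-point energy above the reactant at its lowest located minimum at ωB97M-V/def2-TZVP//B3LYP-D3(BJ)/def2-SVP in the gas phase lies 6.2 kcal/mol under the calculated value.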